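Bonds to make in `C=CC[N:6]=[N+:8]=[N-:1].C[C:9]#[C:4]Br>>C=CC[n:6]1[n:8][n:1][c:4](Br)[c:9]1C`: N6-C9 and N1-C4; bonds to break as drawn: none. The step drawn here, read from left to right, is a 1,3-dipolar cycloaddition of an azide to an alkyne. Note for later, left side first. The azide `C=CC[N:6]=[N+:8]=[N-:1]` is a chain of three nitrogens, N6, N8 and N1, drawn with a positive formal charge on N8 and a negative one on the terminal N1. N6 carries an allyl group: a methylene joined to a carbon-carbon double bond. The other reactant, `C[C:9]#[C:4]Br`, is a two-carbon alkyne with C9 triple-bonded to C4; a methyl group sits on C9 and a bromine on C4. The right side is a single molecule, `C=CC[n:6]1[n:8][n:1][c:4](Br)[c:9]1C`, a triazole: a five-membered ring of three nitrogens and two carbons, in the order N6, N8, N1, C4, C9. The allyl-bearing N6 is bonded to the methyl-bearing C9, and the terminal N1 to the bromine-bearing C4. C9-C4, triple in the alkyne, is drawn as a ring bond of the triazole. N6-N8 and N8-N1, double in the azide, are drawn as ring bonds too. The product is drawn with no formal charges. A reaction energy is the difference between the separate, relaxed molecules of the two sides; the geometries come from B3LYP-D3(BJ)/def2-SVP and stay the same at both levels; the energies are electronic, in the gas phase. For this step the calculation gives a reaction energy of -74.7 kcal/mol at M06-2X/def2-TZVP and of -78.9 kcal/mol at ωB97M-V/def2-TZVP: the reaction energy shifts by -4.2 kcal/mol. Among the 427 steps counted for this class, the median shift is -3.5 kcal/mol and eight of ten fall between -4.5 kcal/mol and -3.1 kcal/mol; this step is among those counted and lies inside that span. On a further step of the class, its reaction energy at M06-2X/def2-TZVP less 3.5 kcal/mol stands for the one at ωB97M-V/def2-TZVP, with a margin of 1.0 kcal/mol, that span's farthest reach from its median; such a margin covers the move from one level to the other and says nothing of the error left at the second. This step by the rule: -74.7 kcal/mol less 3.5 kcal/mol comes to -78.2 kcal/mol, where ωB97M-V/def2-TZVP gives -78.9 kcal/mol, a gap of 0.7 kcal/mol, inside the margin.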